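`O=[N+]([O-])c1cc([C:1](C(Cl)Cl)=[O:5])ccc1N1CCCC1.[RuH:4]<-1<-2<-3<-4<-5<-6(<-[cH]7[cH]1[cH]5[cH]2[cH]4[cH]73)[N](CC[NH2:6]6)S(C)(=O)=O`

On both sides of this step the aromatic ring keeps its nitro group and its pyrrolidine ring, C1 keeps its dichloromethyl group, and the methanesulfonyl group stays on the nitrogen bonded to Ru4: `O=[N+]([O-])c1cc([C:1](C(Cl)Cl)=[O:5])ccc1N1CCCC1.[RuH:4]<-1<-2<-3<-4<-5<-6(<-[cH]7[cH]1[cH]5[cH]2[cH]4[cH]73)[N](CC[NH2:6]6)S(C)(=O)=O>>O=[N+]([O-])c1cc([C@@H:1](C(Cl)Cl)[OH:5])ccc1N1CCCC1.[Ru:4]1<-2<-3<-4<-5<-6(<-[cH]7[cH]2[cH]6[cH]5[cH]3[cH]47)[NH:6]CC[N]1S(C)(=O)=O`

What happens here is the reduction of a carbonyl group by a ruthenium hydride and the amine bound beside it. By the drawing, C1-H4 and O5-H6 form while Ru4-H4 and N6-H6 break. At the start Ru4 holds benzene and a mesylated ethylenediamine. Ru4 also holds H4, N6 holds H6, and C1 is bonded to O5 in the ketone. Behind the energies and geometries stands a neural network potential named OrbMol v2. At the start and at the end the two drawn molecules lie together as a single complex. This is one step of the cycle, from a complex taken as already formed. In the arrangement computed, the aromatic ring on C1 points away from the ring ligand of Ru4.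

The forecaster had the drawing, the kind of step, the method and a note on the starting form, and no number. The forecaster judged the hydrogen on Ru4 strongly hydridic, held on a soft, electron-rich centre, and reasoned that the methanesulfonyl group made the proton on N6 more acidic. It expected a concerted transfer outside the metal's inner sphere, with H6 already hydrogen-bonded to O5 in the starting minimum and the proton following slightly behind H4. It judged the ketone activated overall, as the dichloromethyl group beside C1 outweighed the pyrrolidine donor, whose push the neighbouring nitro group weakened, and it therefore expected a low barrier and a fairly early saddle point. It reasoned that losing the favourable contact between the rings cost a little, while the stabilising hydrogen bond remained. For the product it expected an unsaturated amido complex, stabilised by donation from nitrogen and by a hydrogen bond from the new alcohol, and it judged the reduction modestly downhill. It expected Ru4-H4 to be only partly stretched at the transition state and C1-H4 to be still long.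

OrbMol v2 approximates ωB97M-V/def2-TZVPD, and a small network trained at that level on similar steps corrected the electronic energies. The electronic energies hold no zero-point energy, while a hydrogen moves in this step. The zero is the starting minimum, with gas-phase electronic energy. This step has an activation barrier of 13.5 kcal/mol. A single arrangement and conformer of the partners was followed, and a lower one is not ruled out. The guess for the barrier, 7.0 kcal/mol, was 6.5 kcal/mol too low. The step ends 1.7 kcal/mol above its start, leaving an activation barrier of 11.8 kcal/mol for the way back. On end minus start the forecaster gave -5.0 kcal/mol, which is 6.7 kcal/mol too low.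

On the hydride side, Ru4-H4 comes to 1.74 Å at the top, and C1-H4 is 1.44 Å at the top. The guess of 1.71 Å for Ru4-H4 at the saddle came out 0.03 Å too short, and the guess of 1.65 Å for C1-H4 at the saddle lay 0.21 Å too long. On the proton side, at the top N6-H6 measures 1.04 Å, and O5-H6 is 1.73 Å at the top. At this saddle point the hydride is in motion, and the proton is still on nitrogen. The moving hydrogens span the bonded pairs Ru4-N6 and C1-O5. Ru4-N6 measures 2.13 Å at the top, and at the top O5-C1 reads 1.26 Å. The angle Ru4-H4-C1 is 154° at the top, and the angle N6-H6-O5 is 153° at the top. No bond lengths are given for the start and the end, as too few were checked. The path runs through to the alcohol, and it is less sure that no ion pair, with the hydride alone moved, lies on the way behind a saddle point of its own.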